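`C[C:2](=O)[O:5]/[CH:7]=[N:3]/C(F)(F)F>>C[C:2](=O)[N:3](C(F)(F)F)[CH:7]=[O:5]`

`C[C:2](=O)[O:5]/[CH:7]=[N:3]/c1ccccc1>>C[C:2](=O)[N:3](c1ccccc1)[CH:7]=[O:5]`

As drawn, from left to right, either reaction is a Mumm rearrangement.

What stays the same in the trifluoromethyl member and the phenyl member is the whole reacting core. Each reactant has an acetyl group whose carbonyl carbon, C2, is bonded to O5. O5 is bonded in turn to C7, a carbon that carries one hydrogen, and C7 is double-bonded to N3. So the chain of reacting atoms runs C2, O5, C7, N3, and N3 bears one further group. In both reactions N3-C2 forms and O5-C2 breaks. C7-O5 rises to a double bond and C7-N3 drops to a single bond. The acetyl group thus ends up on N3, and O5 stays on C7 as its carbonyl oxygen. The one change between the two members is that further group on N3: a trifluoromethyl group in the trifluoromethyl member, a phenyl group in the phenyl member. It sits directly on a reacting atom, the one that takes up the new bond to C2, and it is bonded to N3 at both ends of the reaction. Each product is an imide: N3 carries the acetyl group, the formyl group made of C7 and O5, and the varied group.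

A barrier means, for both members, the height above the reactant at its lowest located minimum; gaps of 1.0 kcal/mol or less are left uncalled; no structure is optimised anew in the solvent model: the geometries are the gas-phase ones; every barrier below is an electronic energy at B3LYP-D3(BJ)/def2-SVP. The trifluoromethyl member comes to a barrier of 19.6 kcal/mol in the gas phase, the phenyl member to one of 18.6 kcal/mol; at 1.0 kcal/mol apart the two are too close to call. In a conductor-like polarizable continuum model of toluene, the trifluoromethyl member has a barrier of 19.5 kcal/mol and the phenyl member one of 18.3 kcal/mol: the two lie 1.2 kcal/mol apart, and the phenyl member has the lower barrier. The trifluoromethyl member's barrier moves by -0.1 kcal/mol from the gas phase to the conductor-like model of toluene, the phenyl member's by -0.3 kcal/mol; the phenyl member's barrier less the trifluoromethyl member's makes a gap of -1.0 kcal/mol before the change and of -1.2 kcal/mol after, a move of 0.2 kcal/mol. Taking the counted pairs of the class together, 136 pairs of 109 reactions, by size, the median move is 0.3 kcal/mol for a barrier and 0.3 kcal/mol for a gap, and eight gaps of ten move by 0.5 kcal/mol or less; 70 of the pairs have a gap that is called in the gas phase: in the conductor-like model of toluene the order is kept in 61 of these, turned round in none and too close to call in 9; the count holds this pair too. Turning to a further pair of the class, the gap in the gas phase stands for the gap in the conductor-like model of toluene, give or take 0.5 kcal/mol in eight cases of ten; the barriers themselves move no further in this class: 0.3 kcal/mol in the median against 0.3 kcal/mol; how true the continuum model is lies outside these numbers. For this pair the gap's move is 0.2 kcal/mol: within the 0.5 kcal/mol of eight in ten; the order of the two is too close to call in the gas phase and called in the conductor-like model of toluene, with the phenyl member the lower.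

How often such an estimate holds was counted on some computed cases of the class; for further cases it may hold less often.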